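The forecaster saw the two molecules, the bonds that change, the level and the medium, and it saw no number from the calculation. What a synthetic chemist would have on the bench sketch is just as plain. The drawing is this: `O=c1o[cH:1][cH:3][cH:8][c:5]1F.COB(OC)[C:7]#[CH:2]>>COB(OC)[C:7]1=[CH:2][C@@H:1]2OC(=O)[C@@:5]1(F)[CH:8]=[CH:3]2`.

As drawn, from left to right, this step is a Diels-Alder reaction of a 2-pyrone with an alkyne.

Partner A is `O=c1o[cH:1][cH:3][cH:8][c:5]1F`, which bears C1, C3, C5 and C8, and partner B is `[CH:2]#[C:7]B(OC)OC`, which bears C2 and C7.

Partner A is a six-membered ring with one ring oxygen and a carbonyl group. C1 stands next to the ring oxygen. C5 carries the fluorine and stands next to the carbonyl carbon. C3 and C8 link C1 to C5 along the other side of the ring. In partner B, C7 carries the boron with its two methoxy groups, and C2 is the end of the alkyne that carries a hydrogen. Two bonds form, C5-C7 and C1-C2, and these tie the alkyne across the ring. In the drawn product, C8-C3 rises to a double bond, while C5-C8 drops to a single bond and C3-C1 drops to a single bond. C7 and C2 stay joined by a double bond.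

From those drawings the forecaster built its case one end at a time. It reasoned, mistakenly, that the ring oxygen would make C1 the nucleophilic end of the diene, when that oxygen in fact donates towards the far end, C5. On the same mistaken picture, it judged C5 to be the less nucleophilic end, with the fluorine on it and the carbonyl beside it. It argued that the boron on C7 would draw electron density away and leave C2 as the electrophilic end of the alkyne. The forecaster concluded that C1 and C2 should make the natural pair. A clearly uneven transition state was expected, with C1-C2 well advanced and C5-C7 considerably longer. The forecaster pictured that transition state as central along the path, like neither the product nor the reactants overall. For the height of the barrier, the main cost was expected to be disturbing the conjugated pyrone ring and bending the linear alkyne. The forecaster assumed that the boron group and the oxygen at C1 would pay back part of that cost, and it guessed a figure on that reckoning.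

Now the calculation. The path has a single stage.

Start at the carbon with the fluorine, where the optimised structure has C5-C7 at 2.51 Å at the transition state. The forecast of 2.50 Å for C5-C7 is 0.01 Å shorter than the calculated value and counts as a hit.

At the other end of the ring, the same structure has C1-C2 at 1.98 Å. The forecast of 2.15 Å for C1-C2 is 0.17 Å longer than the calculated value.

For scale, the finished product has C5-C7 at 1.53 Å at the product end of the path and C1-C2 at 1.52 Å.

Charges are IAO charges and bond orders are Wiberg bond orders in the IAO basis, at B3LYP-D3(BJ)/def2-SVP. The two new bonds show a C5-C7 bond order of 0.22 at the transition state and a C1-C2 bond order of 0.46. Inside the pyrone ring, the same structure carries a C8-C3 bond order of 1.45, a C5-C8 bond order of 1.39 and a C3-C1 bond order of 1.31. Between the two alkyne carbons stands a C7-C2 bond order of 2.41.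

Measured against the whole journey from start to finish, C5-C7 stands at 23% of its change in bond order, and C1-C2 stands at 47% of its change in bond order. Along the path C1-C2 changes before C5-C7. On average the two forming bonds stand at 35% of their change in bond order at the transition state. The blind forecast that the transition state would be central does not hold: this is an early transition state.

Turning to the frontier orbitals of the two partners, the gap from the HOMO of partner A to the LUMO of partner B at B3LYP-D3(BJ)/def2-SVP, 6.4 eV, is larger than the gap from the HOMO of partner B to the LUMO of partner A at B3LYP-D3(BJ)/def2-SVP, 5.7 eV.

That leaves the energies, the figures a chemist planning this step reads with most care. For all of them, unless something else is named, an energy here is an electronic energy at ωB97M-V/def2-TZVP on geometries from B3LYP-D3(BJ)/def2-SVP in the gas phase, and a barrier is counted from the complex of the two partners. Across the whole step, the calculation reaches a reaction energy in electronic energy between the minima at the two ends of the path at ωB97M-V/def2-TZVP//B3LYP-D3(BJ)/def2-SVP in the gas phase that comes to -29.6 kcal/mol.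

For the climb to the transition state, the computed answer is a barrier in electronic energy above the complex of the two partners at ωB97M-V/def2-TZVP//B3LYP-D3(BJ)/def2-SVP in the gas phase that comes to 25.3 kcal/mol. The blind forecast of 24.0 kcal/mol for the barrier in electronic energy above the complex of the two partners at ωB97M-V/def2-TZVP//B3LYP-D3(BJ)/def2-SVP in the gas phase lies 1.3 kcal/mol under the calculated value and counts as a hit.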